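In `Cc1ccc(/[CH:4]=[CH:1]/[CH2:5][O:2][CH:6]=[CH2:7])cc1` the reacting atoms make up one chain: C4, C1, C5, O2, C6 and C7. C4 carries the para-methylphenyl ring and is doubly bonded to C1. C5 is a methylene group that links C1 to the ether oxygen O2, and O2 bears the vinyl group made of C6 and C7. To reach `Cc1ccc([C@@H:4]([CH2:7][CH:6]=[O:2])[CH:1]=[CH2:5])cc1`, C7-C4 forms and O2-C5 breaks. In the drawn structures C6-O2 rises to a double bond, as does C5-C1. C7-C6 drops to a single bond, and so does C1-C4. At the transition state the reacting atoms form a ring of six atoms in a chair shape.

The forecaster reasoned that the aryl group on C4 would stabilise partial radical or cationic character at that carbon. It reasoned that the remote methyl group should add only a small further stabilisation. The barrier was therefore expected to lie somewhat below that of an unsubstituted allyl vinyl ether. For the reaction energy, the forecaster argued that trading a carbon-carbon double bond and a carbon-oxygen single bond for a carbonyl group and a carbon-carbon single bond should be strongly favourable. It expected part of that gain to be offset by the loss of the styrene-type conjugation once C4 is saturated.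

A convention comes ahead of the energies: the level is ωB97M-V/def2-TZVP//B3LYP-D3(BJ)/def2-SVP in the gas phase and the energies are given in electronic energy, unless something else is named; a barrier is counted from the reactant at its lowest located minimum. For the saddle point the calculation gives a barrier of 33.2 kcal/mol in electronic energy above the reactant at its lowest located minimum at ωB97M-V/def2-TZVP//B3LYP-D3(BJ)/def2-SVP in the gas phase. The blind forecast of 26.0 kcal/mol for the barrier in electronic energy above the reactant at its lowest located minimum at ωB97M-V/def2-TZVP//B3LYP-D3(BJ)/def2-SVP in the gas phase came out 7.2 kcal/mol too low. On the energy balance of the two sides, the blind forecast of -17.0 kcal/mol for the reaction energy in electronic energy between the separate, relaxed molecules of the two sides at ωB97M-V/def2-TZVP//B3LYP-D3(BJ)/def2-SVP in the gas phase came out 4.0 kcal/mol too low.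

The same saddle point can be quoted in other kinds of energy. As to the zero-point term, going from electronic energy to electronic energy with zero-point energy at B3LYP-D3(BJ)/def2-SVP in the gas phase lowers the barrier, counted from the reactant at its lowest located minimum, by 1.5 kcal/mol. One kind further, going from electronic energy to enthalpy at B3LYP-D3(BJ)/def2-SVP in the gas phase lowers the barrier, counted from the reactant at its lowest located minimum, by 2.0 kcal/mol. With the harmonic entropy included, the result is a barrier of 33.6 kcal/mol in free energy (harmonic, 1 atm) above the reactant at its lowest located minimum at ωB97M-V/def2-TZVP//B3LYP-D3(BJ)/def2-SVP in the gas phase. The treatment of low modes after Grimme places the entropy of each vibration between that of a harmonic oscillator and that of a free rotor, closer to the rotor the softer the vibration, while zero-point energy and enthalpy stay harmonic. Treated in this way, the step has a barrier of 32.7 kcal/mol in free energy (low modes after Grimme, 1 atm) above the reactant at its lowest located minimum at ωB97M-V/def2-TZVP//B3LYP-D3(BJ)/def2-SVP in the gas phase. For the other standard state the computed value is a barrier of 32.7 kcal/mol in free energy (low modes after Grimme, 1 M) above the reactant at its lowest located minimum at ωB97M-V/def2-TZVP//B3LYP-D3(BJ)/def2-SVP in the gas phase.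

The starting point of the count is a separate choice. Here the step also shows a barrier of 31.6 kcal/mol in electronic energy above the minimum at the reactant end of the path at ωB97M-V/def2-TZVP//B3LYP-D3(BJ)/def2-SVP in the gas phase.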